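The reaction as drawn, `CNC(=O)[C@H]1C[C@@H:2]2[CH:5]=[CH:3][C@@:9]1(C(=O)OC)[C:4](=O)[O:1]2>>CNC(=O)[C@H]1C[CH:2]=[CH:5][CH:3]=[C:9]1C(=O)OC.O=[C:4]=[O:1]`, puts a methyl ester group on C9 and a methylamide group on the ring carbon next to C9. The step drawn here, read from left to right, is a retro-Diels-Alder loss of carbon dioxide from the bicyclic adduct of a 2-pyrone and an alkene. C9 carries no hydrogen: its four bonds go to C3, to C4, to the carbonyl carbon of the ester group and to the ring carbon that holds the amide. That neighbouring ring carbon bears one hydrogen and the methylamide group, and a methylene group links it to C2. C2 bears one hydrogen and is joined to C5, to O1 and to that methylene group. C3 and C5 each bear one hydrogen and share the carbon-carbon double bond of the adduct. C4 is a carbonyl carbon bonded to C9 and to O1, and O1 is bonded to C2, so C4 and O1 make up the lactone bridge of the adduct. Three bridges connect C9 and C2: one holds C3 and C5, another C4 and O1, and the third the amide-bearing carbon and the methylene group. Any two of these bridges close a ring of six atoms.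

Two bonds break in this step: C9-C4 and C2-O1. They are the two bonds that tie the lactone bridge to the rest of the adduct. C4 and O1 leave with the carbonyl oxygen of C4 as carbon dioxide, `O=[C:4]=[O:1]`. In that molecule O1-C4 rises to a double bond. The ring that remains is `CNC(=O)[C@H]1C[CH:2]=[CH:5][CH:3]=[C:9]1C(=O)OC`. Within it, C9-C3 rises to a double bond, C5-C2 rises to a double bond and C3-C5 drops to a single bond. The two ring double bonds of the diene thus stand on either side of C3-C5. The ester group stays on C9, which is a stereocentre in the adduct and a double-bond carbon in the diene. C2 changes in the same way and keeps its hydrogen. The amide-bearing carbon keeps its hydrogen, its methylamide group and its drawn stereocentre, and the methylene group still joins it to C2. As drawn, the two ends of the breaking bridge differ: C9 holds the ester group and stands next to the amide-bearing carbon, and C2 holds a hydrogen and stands next to the methylene group.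

Energies are electronic, at B3LYP-D3(BJ)/def2-SVP in the gas phase, counted from the minimum at the reactant end of the path; how far a bond has come means the share made of its change in Wiberg bond order between the path's two ends. This step's barrier is 28.7 kcal/mol and its reaction energy -20.8 kcal/mol. At the saddle point C9-C4 measures 1.85 Å (bond order 0.53) and C2-O1 measures 2.11 Å (bond order 0.30). There the two breaking bonds have come 54% of their way on the mean; in its class, 246 steps computed alike, the median is 54% and eight of ten lie between 53% and 55%: this step lies at that median. Of these steps the half with a reaction energy of -9.5 kcal/mol or under has its saddle points at a median of 54%, the other half at 54%: within a point of each other: in this class the two halves do not part; this step is of the more downhill half. The 167 classes computed alike, cut in three by their median reaction energies: in the most downhill third (-107.9 kcal/mol to -35.0 kcal/mol) the classes' saddle points lie at a median of 26%, in the middle third at 39%, in the third at the uphill end (-7.8 kcal/mol to +38.4 kcal/mol) at 51%; this step's class, at -9.5 kcal/mol, is of the middle third; for related steps textbooks know this direction, the more downhill the earlier the saddle point, as the Hammond postulate. Over the steps of this step's class the bond in C9-C4's place is the further along at the saddle point in 0 of every 100, the one in C2-O1's place in 100; in 0 the two are level or no call can be made; in this step C2-O1 is the further along. In this step's class the bonds have come within one point of the class's median in eight of ten or more of the steps: so much to allow for on a next step of the class. With the geometries unchanged, a better level, ωB97M-V/def2-TZVP, gives this step a barrier of 35.9 kcal/mol and a reaction energy of -16.5 kcal/mol.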